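`F[Si:6](F)(F)[CH2:1]/[CH:9]=[CH:8]/c1cccnc1`

A: One group changes: the substituent on C8 is 3-pyridyl in one member and fluoro in the other. The 3-pyridyl member runs `F[Si:6](F)(F)[CH2:1]/[CH:9]=[CH:8]/c1cccnc1>>F[Si:6](F)(F)[C@@H:8](c1cccnc1)[CH:9]=[CH2:1]`, and the fluoro member runs `F/[CH:8]=[CH:9]/[CH2:1][Si:6](F)(F)F>>F[C@H:8]([CH:9]=[CH2:1])[Si:6](F)(F)F`.

B: Where does that group sit relative to the reacting atoms?

A: Directly on a reacting atom. Si6 moves from C1 to C8, the carbon that carries the varied group. Si6-C8 forms and Si6-C1 breaks in the same step, while C1-C9 rises to a double bond and C9-C8 drops to a single bond.

B: Then what is open? How high is the barrier for each member? What happens to Si6-C8, the bond at the changed atom? And does Si6-C1, at the other end of the allyl chain, respond as well?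

A: Start with the energies: what follows is electronic energy at ωB97M-V/def2-TZVP on geometries from B3LYP-D3(BJ)/def2-SVP in the gas phase wherever nothing else is named, with each barrier counted from the reactant at its lowest located minimum. In the calculation, from the 3-pyridyl member to the fluoro member the barrier in electronic energy above the reactant at its lowest located minimum at ωB97M-V/def2-TZVP//B3LYP-D3(BJ)/def2-SVP in the gas phase goes up by 5.2 kcal/mol, from 48.0 kcal/mol to 53.2 kcal/mol.

B: Now the transition states. How long is the new bond at the substituted carbon, Si6-C8?

A: Si6-C8 at the transition state of the fluoro member, 2.14 Å, is shorter than that bond at the transition state of the 3-pyridyl member, 2.18 Å.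

B: And the breaking bond, Si6-C1?

A: Si6-C1 at the transition state of the 3-pyridyl member, 2.23 Å, is longer than that bond at the transition state of the fluoro member, 2.19 Å.

B: How far has each bond come?

A: Bond orders are Wiberg bond orders in the IAO basis, at B3LYP-D3(BJ)/def2-SVP. On that scale, at the transition state of the 3-pyridyl member, Si6-C8 is less advanced than Si6-C1. Across the pair, the two members are about the same in the share of its change in bond order that Si6-C8 has made and the share of its change in bond order that Si6-C1 has made, all at the transition state.

B: Where on the path do the saddle points stand?

A: The transition state is central in both members.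

B: And where does the step end?

A: For the end of the step, the reaction energy in electronic energy between the reactant and the product, each at its lowest located minimum at ωB97M-V/def2-TZVP//B3LYP-D3(BJ)/def2-SVP in the gas phase for the 3-pyridyl member, 5.5 kcal/mol, is lower than that for the fluoro member, 8.7 kcal/mol.

B: Does the comparison of barriers hang on the method?

A: In the second set of energies, the barrier in electronic energy above the reactant at its lowest located minimum at B3LYP-D3(BJ)/def2-SVP in the gas phase for the 3-pyridyl member, 47.6 kcal/mol, is lower than that for the fluoro member, 53.6 kcal/mol.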